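Bonds to make and break in `C[C:4]#[N+:5][C-:9](Br)[C:8](C)=[O:7]>>C[c:4]1[n:5][c:9](Br)[c:8](C)[o:7]1`: C4-O7 has to form, and no bond breaks as drawn. I commit to that and read the rest of the structure. C4 carries a methyl group and is triply bonded to N5, which bears the plus charge. C9 bears the minus charge and the bromine, and it is joined to N5 and to C8. C8 carries the other methyl group and is double-bonded to O7. O7 bonds to C4, so a ring of five atoms closes: C4, N5, C9, C8 and O7. The drawn product has no formal charges. C8-O7 drops to a single bond. C9-C8 rises to a double bond. C4-N5 drops to a double bond.

The step drawn here, read from left to right, is a ring closure of a C-acyl nitrile ylide to an oxazole.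

Now for the energies. The saddle point and the minima on both sides were optimised at B3LYP-D3(BJ)/def2-SVP. Every other level here is a single point on those structures. Three questions are open. What does going to each other level do to the barrier? How high is the barrier at each level? What is the reaction energy at each? The level is B3LYP-D3(BJ)/def2-SVP in the gas phase and the energies are given in electronic energy, unless something else is named; a barrier is counted from the reactant at its lowest located minimum.

I take the shifts one at a time. I change only the basis set. Set against B3LYP-D3(BJ)/def2-SVP, B3LYP-D3(BJ)/def2-TZVP//B3LYP-D3(BJ)/def2-SVP moves the barrier, counted from the reactant at its lowest located minimum, by 0.3 kcal/mol, which counts as about the same, both in electronic energy in the gas phase. Now I keep the basis set and change the functional. Set against B3LYP-D3(BJ)/def2-SVP, ωB97X-D/def2-SVP//B3LYP-D3(BJ)/def2-SVP moves the barrier, counted from the reactant at its lowest located minimum, by 0.4 kcal/mol, which counts as about the same, both in electronic energy in the gas phase. Next I take a level that differs in both functional and basis set. Set against B3LYP-D3(BJ)/def2-SVP, M06-2X/6-31G(d)//B3LYP-D3(BJ)/def2-SVP moves the barrier, counted from the reactant at its lowest located minimum, by 0.2 kcal/mol, which counts as about the same, both in electronic energy in the gas phase. The last level differs in both as well. Set against B3LYP-D3(BJ)/def2-SVP, ωB97M-V/def2-TZVP//B3LYP-D3(BJ)/def2-SVP lowers the barrier, counted from the reactant at its lowest located minimum, by 1.2 kcal/mol, both in electronic energy in the gas phase.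

Now the barriers themselves, in that order, starting from the geometry's own level. The calculation gives a 2.9 kcal/mol barrier in electronic energy above the reactant at its lowest located minimum at B3LYP-D3(BJ)/def2-SVP in the gas phase. I write down a 3.2 kcal/mol barrier in electronic energy above the reactant at its lowest located minimum at B3LYP-D3(BJ)/def2-TZVP//B3LYP-D3(BJ)/def2-SVP in the gas phase. Next comes a 2.5 kcal/mol barrier in electronic energy above the reactant at its lowest located minimum at ωB97X-D/def2-SVP//B3LYP-D3(BJ)/def2-SVP in the gas phase. I also note a 3.1 kcal/mol barrier in electronic energy above the reactant at its lowest located minimum at M06-2X/6-31G(d)//B3LYP-D3(BJ)/def2-SVP in the gas phase. The last entry is a 1.7 kcal/mol barrier in electronic energy above the reactant at its lowest located minimum at ωB97M-V/def2-TZVP//B3LYP-D3(BJ)/def2-SVP in the gas phase.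

That leaves the whole step, from `CC#[N+][C-](Br)C(C)=O` to `Cc1nc(Br)c(C)o1`. I start with a -41.9 kcal/mol reaction energy in electronic energy between the separate, relaxed molecules of the two sides at B3LYP-D3(BJ)/def2-SVP in the gas phase. I write down a -40.1 kcal/mol reaction energy in electronic energy between the separate, relaxed molecules of the two sides at B3LYP-D3(BJ)/def2-TZVP//B3LYP-D3(BJ)/def2-SVP in the gas phase. Next comes a -49.4 kcal/mol reaction energy in electronic energy between the separate, relaxed molecules of the two sides at ωB97X-D/def2-SVP//B3LYP-D3(BJ)/def2-SVP in the gas phase. I also note a -52.0 kcal/mol reaction energy in electronic energy between the separate, relaxed molecules of the two sides at M06-2X/6-31G(d)//B3LYP-D3(BJ)/def2-SVP in the gas phase. The last entry is a -50.6 kcal/mol reaction energy in electronic energy between the separate, relaxed molecules of the two sides at ωB97M-V/def2-TZVP//B3LYP-D3(BJ)/def2-SVP in the gas phase.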